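Both sides of this step carry the same atoms, the same bonds and the same drawing: a pyrazole with a formyl group on one carbon and a phenyl ring on nitrogen, joined to a benzene ring whose ether chain runs to a triazole with a benzyl group. `c1cccc(c1)Cn1cc([CH2:4][O:2][c:3]2ccc[cH:7][c:9]2-[c:5]2[c:1](cn([n:8]2)-c2ccccc2)[CH:10]=O)nn1` The moving part is C5-C9, the single bond joining the pyrazole to the benzene ring. The motion is a turn about the bond linking two aromatic rings, through the flat form. Around C5-C9, C3 bears an ether oxygen, C7 bears a hydrogen, C1 bears an acyl carbon and N8 is bare. Going through the plane brings C1 past C7 and N8 past C3. The origin of energies and coordinates is OrbMol v2, a neural network potential.

Working from the drawing alone, the forecaster reasoned that this flat form was the kinder of the two, with the substituted neighbours on opposite sides of the bond. The formyl group met only H7, the forecaster thought, and the pyrazole splayed its substituents away, while the formyl oxygen could turn towards H7 for a weak attractive contact and stay conjugated with the ring. The main penalty was judged to be lone-pair repulsion between O2 and N8, which the ring could ease by opening the angles at C5 and C9 a little. The ether chain could swing away too, though it had no need to move much, and conjugation across the bond was taken to win back part of the cost. At the start, the forecaster pictured the rings well twisted, with the formyl group lying over the benzene face and the flexible chain folded for dispersion contact, some of which might be lost in the plane. On that reasoning, the forecaster settled on a modest barrier.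

Here is what the calculation found. At the saddle point the twist about C5-C9 comes to 4°; it is about 55° in the form it leaves and about 55° in the form it reaches. The torsion angle C1-C5-C9-C3 is -174° in the transition structure. For the twist at the start the guess stood at 50°, about 5° too narrow. Where C1 passes C7, the nearest approach is H10···H7 at 1.78 Å. Where N8 passes C3, the nearest approach is N8···O2 at 2.65 Å. C5-C9 stays at 1.48 Å throughout. The potential approximates ωB97M-V with def2-TZVPD. At the saddle point the angle C5-C9-C7 comes to 120°; it is 120° in the form it leaves and 119° in the form it reaches. C3-O2 turns as well on the way. Counting starts at the starting minimum, in gas-phase electronic energy. The rotation demands a climb of 7.6 kcal/mol to the saddle point. The barrier comes from one starting conformer. For the barrier the forecast came to 3.5 kcal/mol, 4.1 kcal/mol too low. End minus start is 0.3 kcal/mol, too little to call one the lower. A second flat form, C1 beside C3, was left out.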